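Look at what you start from: `[CH:5]#[N+:1][CH2-:4]` and `O=[N+]([O-])c1ccc([C:9]#[CH:3])cc1`. Both paths begin with these two molecules, and they part over one thing: which end meets which. Read the labels with me. In the three-atom chain, C4 is the methylene end with the formal negative charge, N1 in the middle has the formal positive charge, and C5 is the other end, triple-bonded to N1. In the other molecule, C9 bears the benzene ring with its nitro group, C3 bears a hydrogen, and C9-C3 is a triple bond. Each end of the chain has to find a carbon of that triple bond. How many ways are there to pair them? Two.

Path 2 runs `[CH:5]#[N+:1][CH2-:4].O=[N+]([O-])c1ccc([C:9]#[CH:3])cc1>>O=[N+]([O-])c1ccc([C:9]2=[CH:3][CH2:4][N:1]=[CH:5]2)cc1`. Here C5-C9 forms and C4-C3 forms. Walk round its ring: C9, C3, C4, N1, C5 and back to C9. Path 1 runs `[CH:5]#[N+:1][CH2-:4].O=[N+]([O-])c1ccc([C:9]#[CH:3])cc1>>O=[N+]([O-])c1ccc([C:9]2=[CH:3][CH:5]=[N:1][CH2:4]2)cc1`. Here C5-C3 forms and C4-C9 forms. Its ring reads C9, C3, C5, N1, C4 and back to C9.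

Count the atoms and you find a five-membered ring in each product, with one nitrogen and four carbons. What do the two rings share? Each has a carbon-carbon double bond bearing the benzene ring, a carbon-nitrogen double bond and a methylene group, and the formal charges of the chain are gone. What differs is the ring neighbour of C9 on the nitrogen side: C5 in path 2, C4 in path 1.

That leaves you with three open questions. How long are the new bonds at each transition state? How high is each barrier? And what energy separates each product from the starting molecules?

Begin with path 2. Which of its two new bonds is the longer at the saddle point? C5-C9 at the transition state of path 2, 2.57 Å, is longer than C4-C3, 2.35 Å. Now put the question to path 1, with its own pair of bonds. C4-C9 at the transition state of path 1, 2.69 Å, is longer than C5-C3, 2.28 Å.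

You will also want to know how far these bonds have come, and for that you need a measure: bond orders are Wiberg bond orders in the IAO basis, at B3LYP-D3(BJ)/def2-SVP. On that measure, the two paths are about the same in the mean share of their change in bond order that the two forming bonds have made and the synchronicity, all at the transition state. And where do the two saddle points stand on the way from the starting molecules to the rings? The transition state is early in both paths.

Now for the heights, and one convention comes ahead of them: energies are given in electronic energy at ωB97M-V/def2-TZVP//B3LYP-D3(BJ)/def2-SVP in the gas phase and a barrier is counted from the separated molecules, unless something else is named. How high is each barrier, then? The barrier in electronic energy above the separated molecules at ωB97M-V/def2-TZVP//B3LYP-D3(BJ)/def2-SVP in the gas phase on path 1, 7.3 kcal/mol, and that on path 2, 7.6 kcal/mol, are about the same. Put the two side by side and you get one figure for the gap: the barrier in electronic energy above the separated molecules at ωB97M-V/def2-TZVP//B3LYP-D3(BJ)/def2-SVP in the gas phase of path 2 and that of path 1 lie 0.3 kcal/mol apart, which counts as about the same. Which path takes the verdict? Path 1 and path 2 lie too close to name a winner.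

Turn next to the two rings at the far end of each path. Here you compare two different products, and the reaction energy in electronic energy between the separate, relaxed molecules of the two sides at ωB97M-V/def2-TZVP//B3LYP-D3(BJ)/def2-SVP in the gas phase on path 1, -96.1 kcal/mol, and that on path 2, -95.3 kcal/mol, are about the same.

Finally, take the barriers from the calculation that supplied the geometries: the barrier in electronic energy above the separated molecules at B3LYP-D3(BJ)/def2-SVP in the gas phase on path 2, 4.7 kcal/mol, is higher than that on path 1, 3.3 kcal/mol.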